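`Fc1ccccc1[C:7]1=[CH:9][C@H:3]2O[C@@H:8]1[CH:4]=[CH:6]2>>Fc1ccccc1[C:7]#[CH:9].o1[cH:3][cH:6][cH:4][cH:8]1`

`F[C:7]1=[CH:9][C@H:3]2O[C@@H:8]1[CH:4]=[CH:6]2>>F[C:7]#[CH:9].o1[cH:3][cH:6][cH:4][cH:8]1`

The two reactions drawn here belong to one class: read from left to right, each is a retro-Diels-Alder loss of an alkyne from a 7-oxanorbornadiene to a furan.

A single change separates the two structures: the group on C7 is a 2-fluorophenyl ring in the 2-fluorophenyl member and a fluorine atom in the fluoro member. Each reactant is a bicycle of six carbons and one oxygen. The bridgehead carbons C3 and C8 are both bonded to the bridging oxygen and are also linked by two carbon bridges: C9 and C7, joined by a double bond, and C6 and C4, joined by another. In both members C3-C9 and C8-C7 break, and no two unbonded atoms become bonded. C7-C9 rises to a triple bond. C3-C6 and C4-C8 rise to double bonds, and C6-C4 drops to a single bond, so the five-membered ring of the oxygen, C3, C6, C4 and C8 becomes a furan. The varied group therefore stands on a reacting atom, as C7 is one end of the breaking C8-C7 bond. In the fluoro member the fluorine is bonded to C7 itself. In the 2-fluorophenyl member a ring carbon is bonded to C7, and the fluorine stands on the adjacent ring carbon. Both members give furan; the second product is an alkyne bearing the 2-fluorophenyl group from the 2-fluorophenyl member and fluoroacetylene from the fluoro member.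

Either member's barrier starts from the reactant at its lowest located minimum; at 1.0 kcal/mol or less a gap counts as too close to call; electronic energy and the level B3LYP-D3(BJ)/def2-SVP hold for every barrier here; the energies in both media rest on the geometries optimised in the gas phase. The 2-fluorophenyl member comes to a barrier of 35.3 kcal/mol in the gas phase, the fluoro member to one of 43.5 kcal/mol; between the two lies a gap of 8.2 kcal/mol, the 2-fluorophenyl member being the lower. In a conductor-like polarizable continuum model of acetonitrile the calculation gives 36.1 kcal/mol for the 2-fluorophenyl member and 43.7 kcal/mol for the fluoro member: the two lie 7.6 kcal/mol apart, and the 2-fluorophenyl member has the lower barrier. With the change of medium the 2-fluorophenyl member's barrier moves by +0.8 kcal/mol and the fluoro member's by +0.2 kcal/mol; the fluoro member's barrier less the 2-fluorophenyl member's makes a gap of +8.2 kcal/mol before the change and of +7.6 kcal/mol after, a move of 0.6 kcal/mol. Taking the counted pairs of the class together, 202 pairs of 157 reactions, barriers move by 0.2 kcal/mol in the median, gaps by 0.3 kcal/mol, each taken without its sign; in eight of ten pairs the gap moves by 0.5 kcal/mol at most; where the gap is called in the gas phase, in 95 pairs, the order holds in the conductor-like model of acetonitrile in 90, turns in none and is too close to call in 5; the count holds this pair too. As for a further pair of this class, the gap in the gas phase stands for the gap in the conductor-like model of acetonitrile, give or take 0.5 kcal/mol in eight cases of ten; the barriers themselves move no further in this class: 0.2 kcal/mol in the median against 0.3 kcal/mol; these numbers are on the change of medium alone, not on how true the continuum model is. With 0.6 kcal/mol, the move of this pair's gap lies beyond the 0.5 kcal/mol that eight of ten keep; the order of the two holds, with the 2-fluorophenyl member the lower in the gas phase as in the conductor-like model of acetonitrile.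

How often such an estimate holds was counted on some computed cases of the class; for further cases it may hold less often.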